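`CCC[C:4]#[N+:9][CH-:2][C:8](C)=[CH2:3]>>CCC[C:4]1=[N:9][CH:2]=[C:8](C)[CH2:3]1`

`COC(=O)c1ccc([C:4]#[N+:9][CH-:2][C:8](C)=[CH2:3])cc1>>COC(=O)c1ccc([C:4]2=[N:9][CH:2]=[C:8](C)[CH2:3]2)cc1`

The two reactions drawn here belong to one class: read from left to right, each is a 1,5-electrocyclisation of a C-vinyl nitrile ylide.

A single group separates the two structures: the substituent on C4. In the propyl member it is a straight chain of three carbons. In the 4-(methoxycarbonyl)phenyl member it is a benzene ring bound to C4 through one ring carbon, with a methyl ester group at the para position of that ring. The rest of the structure is common to both members. Each reactant is an open chain running C4, N9, C2, C8, C3, with a formal positive charge on N9 and a formal negative charge on C2. C4 and N9 are joined by a triple bond, and C8 and C3 by a double bond that ends in a methylene group. C8 also bears a methyl group. In both reactions the two ends of the chain join: C4-C3 forms. In the same step, C4-N9 drops to a double bond, C8-C3 drops to a single bond and C2-C8 rises to a double bond. No bond is broken outright. The varied group stands directly on C4, an atom of the new bond. Each product is a neutral five-membered ring containing one nitrogen atom. In this ring, C3 is a methylene group between C4 and C8, the varied group remains on C4 and the methyl group remains on C8.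

No structure is optimised anew for either level: the geometries are those of B3LYP-D3(BJ)/def2-SVP; the barriers are given in electronic energy, in the gas phase; a gap is called only where it is larger than 1.0 kcal/mol; either member's barrier starts from the reactant at its lowest located minimum.

The propyl member comes to a barrier of 14.9 kcal/mol at B3LYP/def2-SVP, the 4-(methoxycarbonyl)phenyl member to one of 13.8 kcal/mol; between the two lies a gap of 1.1 kcal/mol, the 4-(methoxycarbonyl)phenyl member being the lower.

At B3LYP-D3(BJ)/def2-SVP, the propyl member has a barrier of 14.1 kcal/mol and the 4-(methoxycarbonyl)phenyl member one of 12.6 kcal/mol; the 4-(methoxycarbonyl)phenyl member's is the lower by 1.5 kcal/mol.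

Going from B3LYP/def2-SVP to B3LYP-D3(BJ)/def2-SVP, the barrier of the propyl member moves by -0.8 kcal/mol, that of the 4-(methoxycarbonyl)phenyl member by -1.2 kcal/mol; taken as the 4-(methoxycarbonyl)phenyl member's barrier less the propyl member's, the gap is -1.1 kcal/mol at B3LYP/def2-SVP and -1.5 kcal/mol at B3LYP-D3(BJ)/def2-SVP, a move of 0.4 kcal/mol.

Across 117 counted pairs of 104 reactions in this class, the median size of a barrier's move is 1.1 kcal/mol, that of a gap's move 0.4 kcal/mol; 0.8 kcal/mol or less is the move of eight gaps in ten; 61 of the pairs have a gap that is called at B3LYP/def2-SVP: at B3LYP-D3(BJ)/def2-SVP the order is kept in 47 of these, turned round in none and too close to call in 14; this pair is among those counted.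

Should a further pair of this class come up, the gap at B3LYP/def2-SVP carries over to B3LYP-D3(BJ)/def2-SVP as it is, within 0.8 kcal/mol in eight cases of ten; a barrier by itself moves by 1.1 kcal/mol in the median, at least twice as far as a gap (0.4 kcal/mol); what is counted is what the change of level does to a pair's gap, not the error of either level.

The gap of this pair moves by 0.4 kcal/mol, which lies within the 0.8 kcal/mol that covers eight cases of ten; the 4-(methoxycarbonyl)phenyl member has the lower barrier at B3LYP/def2-SVP and at B3LYP-D3(BJ)/def2-SVP alike: the order holds.

How often such an estimate holds was counted on some computed cases of the class; for further cases it may hold less often.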